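In the labelled reaction `CO[C:4]1=[N:9][C@@H:2](c2ccncc2)[CH2:1]1>>CO[C:4](/[N:9]=[CH:2]\c1ccncc1)=[CH2:1]`, a methoxy group sits on C4 and a pyridine ring sits on C2, bound through the ring carbon opposite the pyridine nitrogen. As drawn, from left to right, this step is a four-electron ring opening of a 1-azetine. The reactant `CO[C:4]1=[N:9][C@@H:2](c2ccncc2)[CH2:1]1` holds a four-membered ring of C1, C2, N9 and C4. C4 is joined to N9 by a double bond and to C1 by a single bond, and the methoxy oxygen is its third neighbour. N9 has C4 and C2 as its two neighbours and carries neither hydrogen nor substituent. C2 carries one hydrogen beside the pyridine ring and is the single stereocentre of the molecule. C1 is a methylene group with two hydrogens, linking C2 to C4. Between the two sides of the reaction, four bonds differ, all of them bonds of this ring. C1-C2 breaks, and the four-membered ring is lost with it. C1-C4 rises to a double bond. N9-C2 rises to a double bond. C4-N9 drops to a single bond. No atom gains a new neighbour, and every hydrogen stays on its carbon. The bonds of the methoxy group and of the pyridine ring are the same on both sides. In the product `[CH2:1]=[C:4](/[N:9]=[CH:2]\c1ccncc1)OC`, the four former ring atoms form an open chain: C1 is a methylene end, C4 bears the methoxy group, and C2 is an imine carbon bearing its hydrogen and the pyridine ring, with its stereocentre gone. The double bond at N9 is drawn with C4 and the pyridine ring on the same side. B3LYP-D3(BJ)/def2-SVP, gas phase, for energies, geometries and harmonic frequencies alike; in this class one molecule passes through the saddle point, and both barriers count from the reactant at its lowest located minimum. The energy that vibrations keep at absolute zero, the zero-point energy, differs between starting point and saddle point: that difference is added. A correction of -2.0 kcal/mol leads from 36.6 kcal/mol in electronic energy to 34.6 kcal/mol with zero-point energy. Over 329 counted reactions of the class: a median of -1.8 kcal/mol, -2.1 kcal/mol to -1.5 kcal/mol for four in five. A margin of 0.3 kcal/mol around the electronic barrier less 1.8 kcal/mol took in at least four in five of these reactions: keep it for a further reaction. Here: 36.6 kcal/mol less 1.8 kcal/mol leaves 34.8 kcal/mol, against 34.6 kcal/mol computed: 0.2 kcal/mol apart, inside the margin.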